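The groups on the reacting carbons can be read straight off the drawing: `FC(F)(F)/[CH:4]=[CH:7]/CCC/[CH:1]=[CH:8]/[CH:6]=[CH:5]/F>>FC(F)(F)[C@H:4]1[C@H:5](F)[CH:6]=[CH:8][C@@H:1]2CCC[C@@H:7]21`. C4 carries a trifluoromethyl group, C5 carries a fluorine, and a chain of three methylene groups links C7 to C1. The step drawn here, read from left to right, is an intramolecular Diels-Alder reaction. Two new bonds form, C5-C4 and C1-C7. Each of C4-C7, C5-C6 and C8-C1 drops to a single bond, and C6-C8 rises to a double bond. The product as drawn has a five-membered ring fused to a six-membered ring.

The forecaster reasoned that the trifluoromethyl group would lower the empty orbital of the C4-C7 double bond. The forecaster judged the three-methylene chain a comfortable length that would bring C7 over C1 with ease. It reasoned that the main cost would be conjugation lost on the way up and conformational cost in the chain. The forecaster reasoned that two pi bonds would become two sigma bonds. It thought that the fluorine and the trifluoromethyl group would sit happier on saturated carbons. It expected a downhill step with only a small cost in the fused skeleton.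

How high is the climb? Unless something else is named, an energy here is an electronic energy at ωB97M-V/def2-TZVP on geometries from B3LYP-D3(BJ)/def2-SVP in the gas phase and a barrier is counted from the reactant at its lowest located minimum. The calculation puts it at a 27.3 kcal/mol barrier in electronic energy above the reactant at its lowest located minimum at ωB97M-V/def2-TZVP//B3LYP-D3(BJ)/def2-SVP in the gas phase. On the barrier, the blind forecast of 25.0 kcal/mol for the barrier in electronic energy above the reactant at its lowest located minimum at ωB97M-V/def2-TZVP//B3LYP-D3(BJ)/def2-SVP in the gas phase proved 2.3 kcal/mol too low.

Now the other kinds of energy for the same saddle point. Zero-point energy brings a 28.0 kcal/mol barrier in electronic energy with zero-point energy above the reactant at its lowest located minimum at ωB97M-V/def2-TZVP//B3LYP-D3(BJ)/def2-SVP in the gas phase. Enthalpy gives a 26.5 kcal/mol barrier in enthalpy above the reactant at its lowest located minimum at ωB97M-V/def2-TZVP//B3LYP-D3(BJ)/def2-SVP in the gas phase. Free energy comes out as a 32.0 kcal/mol barrier in free energy (harmonic, 1 atm) above the reactant at its lowest located minimum at ωB97M-V/def2-TZVP//B3LYP-D3(BJ)/def2-SVP in the gas phase. The other standard state gives a 32.0 kcal/mol barrier in free energy (harmonic, 1 M) above the reactant at its lowest located minimum at ωB97M-V/def2-TZVP//B3LYP-D3(BJ)/def2-SVP in the gas phase.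

The treatment of low modes after Grimme gives each vibration an entropy between that of a harmonic oscillator and that of a free rotor, closer to the rotor the softer the vibration, while zero-point energy and enthalpy stay harmonic. With the low modes handled this way, the calculation has a 30.6 kcal/mol barrier in free energy (low modes after Grimme, 1 atm) above the reactant at its lowest located minimum at ωB97M-V/def2-TZVP//B3LYP-D3(BJ)/def2-SVP in the gas phase. Its counterpart at the other standard state is a 30.6 kcal/mol barrier in free energy (low modes after Grimme, 1 M) above the reactant at its lowest located minimum at ωB97M-V/def2-TZVP//B3LYP-D3(BJ)/def2-SVP in the gas phase.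

The functional can be changed as well. Keeping the structures of the saddle point and of the minima on both sides as B3LYP-D3(BJ)/def2-SVP gave them, the barrier in electronic energy above the reactant at its lowest located minimum in the gas phase is 21.3 kcal/mol at B3LYP-D3(BJ)/def2-SVP, 25.3 kcal/mol at M06-2X/6-311+G(d,p), 23.1 kcal/mol at PBE0-D3(BJ)/def2-TZVP and 27.3 kcal/mol at ωB97M-V/def2-TZVP. Set against the level of the geometries, going from B3LYP-D3(BJ)/def2-SVP to M06-2X/6-311+G(d,p)//B3LYP-D3(BJ)/def2-SVP, in electronic energy in the gas phase, raises the barrier, counted from the reactant at its lowest located minimum, by 4.0 kcal/mol. Likewise, going from B3LYP-D3(BJ)/def2-SVP to PBE0-D3(BJ)/def2-TZVP//B3LYP-D3(BJ)/def2-SVP, in electronic energy in the gas phase, raises the barrier, counted from the reactant at its lowest located minimum, by 1.8 kcal/mol.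

Where does the step lead? The path ends with a reaction energy of -40.4 kcal/mol in electronic energy between the minima at the two ends of the path at ωB97M-V/def2-TZVP//B3LYP-D3(BJ)/def2-SVP in the gas phase. The geometry's own level gives a reaction energy of -35.9 kcal/mol in electronic energy between the minima at the two ends of the path at B3LYP-D3(BJ)/def2-SVP in the gas phase. The step also has a reaction energy of -39.1 kcal/mol in electronic energy between the reactant and the product, each at its lowest located minimum at ωB97M-V/def2-TZVP//B3LYP-D3(BJ)/def2-SVP in the gas phase. The blind forecast of -37.0 kcal/mol for the reaction energy in electronic energy between the reactant and the product, each at its lowest located minimum at ωB97M-V/def2-TZVP//B3LYP-D3(BJ)/def2-SVP in the gas phase proved 2.1 kcal/mol too high.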